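Start with the structures as drawn: `Cl[C:6]1=[CH:3]C[CH:2]=[CH:9]1.c1coc([CH:4]=[O:1])n1>>Cl[C:6]1=[CH:9][C@@H:2]2C[C@H:3]1[O:1][C@H:4]2c1ncco1`. What stands on or beside the reacting atoms? In the five-membered carbon ring, C3 and C2 are the ends of the diene, joined through a methylene carbon. Chlorine is bonded to C6, right next to C3, while C9, next to C2, carries hydrogen. In the partner, C4 is the carbon of the aldehyde group, bonded to a five-membered ring holding oxygen and nitrogen, and O1 is the aldehyde oxygen. Two bonds form, C2-C4 and C3-O1, so the oxygen ends up on the carbon beside the chlorine-bearing one. C9-C6 rises to a double bond, and C6-C3, C2-C9 and C4-O1 each drop to a single bond. As drawn, from left to right, this step is a hetero-Diels-Alder reaction of a diene with a heterodienophile.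

Where does the geometry come from? The saddle point and the minima on both sides were optimised at B3LYP-D3(BJ)/def2-SVP, and at that saddle point the reacting atoms form a ring of six atoms, exo. Every other level is a single point on those geometries. So what has to be known? How high is the barrier at each level, and how far does each value lie from the one at the geometry's own level?

A convention comes before any number: unless the sentence names something else, read every energy as electronic energy at B3LYP-D3(BJ)/def2-SVP in the gas phase and every barrier as measured from the separated molecules. The starting figure is a barrier that comes to 16.4 kcal/mol above the separated molecules, in electronic energy at B3LYP-D3(BJ)/def2-SVP in the gas phase. The same basis-set question comes next, with a barrier that comes to 20.5 kcal/mol above the separated molecules, in electronic energy at B3LYP-D3(BJ)/def2-TZVP//B3LYP-D3(BJ)/def2-SVP in the gas phase. Beside it stands a barrier that comes to 23.2 kcal/mol above the separated molecules, in electronic energy at B3LYP/6-31G(d)//B3LYP-D3(BJ)/def2-SVP in the gas phase. A different method enters with a barrier that comes to 16.7 kcal/mol above the separated molecules, in electronic energy at M06-2X/6-31G(d)//B3LYP-D3(BJ)/def2-SVP in the gas phase. On its other basis set, that method gives a barrier that comes to 18.9 kcal/mol above the separated molecules, in electronic energy at M06-2X/6-311+G(d,p)//B3LYP-D3(BJ)/def2-SVP in the gas phase. The remaining level gives a barrier that comes to 19.7 kcal/mol above the separated molecules, in electronic energy at ωB97M-V/def2-TZVP//B3LYP-D3(BJ)/def2-SVP in the gas phase.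

And the two ends of the step, what lies between them at each level? The calculation starts from a reaction energy that comes to -9.7 kcal/mol between the separate, relaxed molecules of the two sides, in electronic energy at B3LYP-D3(BJ)/def2-SVP in the gas phase. Next stands a reaction energy that comes to -3.4 kcal/mol between the separate, relaxed molecules of the two sides, in electronic energy at B3LYP-D3(BJ)/def2-TZVP//B3LYP-D3(BJ)/def2-SVP in the gas phase. Then comes a reaction energy that comes to -3.4 kcal/mol between the separate, relaxed molecules of the two sides, in electronic energy at B3LYP/6-31G(d)//B3LYP-D3(BJ)/def2-SVP in the gas phase. The following level has a reaction energy that comes to -17.1 kcal/mol between the separate, relaxed molecules of the two sides, in electronic energy at M06-2X/6-31G(d)//B3LYP-D3(BJ)/def2-SVP in the gas phase. Its companion has a reaction energy that comes to -12.9 kcal/mol between the separate, relaxed molecules of the two sides, in electronic energy at M06-2X/6-311+G(d,p)//B3LYP-D3(BJ)/def2-SVP in the gas phase. The remaining level has a reaction energy that comes to -13.0 kcal/mol between the separate, relaxed molecules of the two sides, in electronic energy at ωB97M-V/def2-TZVP//B3LYP-D3(BJ)/def2-SVP in the gas phase.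

That leaves the question of distance: what separates each barrier from the one at the geometry's own level? Taking the levels in the same order, in electronic energy in the gas phase, the change from B3LYP-D3(BJ)/def2-SVP to B3LYP-D3(BJ)/def2-TZVP//B3LYP-D3(BJ)/def2-SVP raises the barrier, counted from the separated molecules, by 4.1 kcal/mol. For the next level, in electronic energy in the gas phase, the change from B3LYP-D3(BJ)/def2-SVP to B3LYP/6-31G(d)//B3LYP-D3(BJ)/def2-SVP raises the barrier, counted from the separated molecules, by 6.8 kcal/mol. With the change of method, in electronic energy in the gas phase, the change from B3LYP-D3(BJ)/def2-SVP to M06-2X/6-31G(d)//B3LYP-D3(BJ)/def2-SVP moves the barrier, counted from the separated molecules, by 0.3 kcal/mol: the two values count as about the same. On that method's other basis set, in electronic energy in the gas phase, the change from B3LYP-D3(BJ)/def2-SVP to M06-2X/6-311+G(d,p)//B3LYP-D3(BJ)/def2-SVP raises the barrier, counted from the separated molecules, by 2.5 kcal/mol. For the remaining level, in electronic energy in the gas phase, the change from B3LYP-D3(BJ)/def2-SVP to ωB97M-V/def2-TZVP//B3LYP-D3(BJ)/def2-SVP raises the barrier, counted from the separated molecules, by 3.3 kcal/mol.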